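Bonds to make and break in `C[CH:5]=[N+:9]=[N-:7].CCC[C:4]#[N:3]>>CCC[C:4]1=[N:3][N:7]=[N:9][C@@H:5]1C`: C5-C4 and N7-N3 are the two to make, and C5-N9 and C4-N3 are the two to take down in order, with each pair of atoms staying bonded. As drawn, from left to right, this step is a 1,3-dipolar cycloaddition of a diazo compound to a nitrile.

The left-hand molecule is `C[CH:5]=[N+:9]=[N-:7]`, the diazo compound. Its chain runs C5, N9, N7, with N9 in the middle. C5 carries a methyl group and one hydrogen and is double-bonded to N9. N9 bears the formal positive charge. N7 stands at the end of the chain, bears the formal negative charge and carries no substituent. The right-hand molecule is `CCC[C:4]#[N:3]`, the nitrile. C4 carries a straight propyl group and is triple-bonded to N3, and N3 is a bare terminal atom.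

Now the pairing of the ends. C5 of the diazo compound meets C4 of the nitrile, so carbon joins carbon and C5-C4 forms. N7 meets N3, so nitrogen joins nitrogen and N7-N3 forms. C5-N9 drops to a single bond. C4-N3 drops to a double bond. N9-N7 is drawn double on both sides of the arrow. Every atom of both molecules ends up in the one product.

The product, `CCC[C:4]1=[N:3][N:7]=[N:9][C@@H:5]1C`, is a neutral five-membered ring. C5 now bears its methyl group, its hydrogen, N9 and C4, and it is drawn as a stereocentre. C4 bears the propyl group, C5 and N3.

On geometries from B3LYP-D3(BJ)/def2-SVP throughout: electronic energies in the gas phase, with barriers from the separated molecules. From B3LYP-D3(BJ)/def2-SVP to B3LYP-D3(BJ)/def2-TZVP this step's barrier goes from 17.4 kcal/mol to 19.7 kcal/mol: by +2.3 kcal/mol. For that change the class's median is +3.0 kcal/mol over 44 steps computed alike; eight of ten lie between +2.3 kcal/mol and +5.6 kcal/mol; this step lies at the lower edge of that span. The barrier at B3LYP-D3(BJ)/def2-SVP with the class's median added came within 2.6 kcal/mol of the barrier at B3LYP-D3(BJ)/def2-TZVP in eight of ten or more of these steps: allow for as much on a next step of the class. This step's own sum, 20.4 kcal/mol, misses its barrier at B3LYP-D3(BJ)/def2-TZVP by 0.7 kcal/mol: within the allowance; taken as it is, the barrier at B3LYP-D3(BJ)/def2-SVP misses that at B3LYP-D3(BJ)/def2-TZVP by 2.3 kcal/mol; this step is one of the 44 steps counted.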